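The forecaster thought at once of a ring closing across itself. Look at what you have: `C[c:1]1[n:7][c:5](N)[c:2](N)[nH]1`, a five-membered ring with two nitrogens, a methyl group on C1 and amino groups on C2 and C5. The product is `C[C:1]12[N:7]=[C:5](N)[C:2]1(N)N2`. What has to happen between them? C2-C1 forms as a new bond across the ring. These two carbons flank the ring nitrogen that carries a hydrogen, so a ring of three atoms closes there, and C1, C2, C5 and N7 are left as a ring of four atoms.

How did the reasoning go from there? The forecaster reasoned that the cyclic delocalization of the reactant would be destroyed in this closure. It reasoned that C1 and C2 would have to pyramidalize, and that the transition state would already carry a share of the cost of the two small rings. The forecaster judged that the amino groups should soften this only marginally, and that the methyl group should be a spectator. A very high barrier was therefore expected. What about the look of the transition state? The forecaster held that the product would lie far above the reactant in energy, so it expected a transition state that looks like the product. The new carbon-carbon bond should then be well on its way there, at a length between the cross-ring separation of the reactant and a normal single bond.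

Now the calculation, geometry first. On the course of the path, the path runs in one stage. The saddle point has a single imaginary frequency of 628i cm-1, and it shows C2-C1 at 1.83 Å at the transition state. The calculation then gives C2-C1 at 1.48 Å at the product end of the path. How far along is that bond electronically? A convention is needed here: by bond order is meant the Wiberg bond order in the IAO basis, by charge the IAO charge, at B3LYP-D3(BJ)/def2-SVP. The calculation gives C2-C1 with a bond order of 0.43 at the transition state, and C2-C1 has made 39% of its change in bond order. Around the ring of four you find C5-N7 with a bond order of 1.43 and C1-N7 with a bond order of 1.09. Where does the charge go? The calculation puts a charge of 0.03 e on C2 at the reactant end of the path and a charge of 0.20 e on C1. At the saddle point it gives a charge of -0.11 e on C2 at the transition state and a charge of 0.38 e on C1.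

How high is the climb? One more convention: energies are given in electronic energy at ωB97M-V/def2-TZVP//B3LYP-D3(BJ)/def2-SVP in the gas phase, unless something else is named, and a barrier is counted from the minimum at the reactant end of the path. The calculation gives an 83.0 kcal/mol barrier in electronic energy above the minimum at the reactant end of the path at ωB97M-V/def2-TZVP//B3LYP-D3(BJ)/def2-SVP in the gas phase. For the two ends of the path it gives a reaction energy of 62.6 kcal/mol in electronic energy between the minima at the two ends of the path at ωB97M-V/def2-TZVP//B3LYP-D3(BJ)/def2-SVP in the gas phase.

Now you can go through the guesses one by one. On the height: the blind forecast of 78.0 kcal/mol for the barrier in electronic energy above the minimum at the reactant end of the path at ωB97M-V/def2-TZVP//B3LYP-D3(BJ)/def2-SVP in the gas phase came out 5.0 kcal/mol too low. On the length of the new bond: the blind forecast of 1.90 Å for C2-C1 at the transition state came out 0.07 Å too long, which counts as a hit. On the place of the saddle point along the path: the blind forecast that the transition state would be late does not hold: this is an early transition state.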